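`CCC(=O)[N-:5][N+:6](C)=[CH2:3].C[C:2]#[CH:7]`

I look at the groups first. N5 carries the negative charge and a propanoyl group. N6 carries the positive charge and a methyl group, and it is double-bonded to C3, a bare methylene end. On the other partner, C2 bears a methyl group and C7 bears one hydrogen. Written out, the step is `CCC(=O)[N-:5][N+:6](C)=[CH2:3].C[C:2]#[CH:7]>>CCC(=O)[N:5]1[N:6](C)[CH2:3][CH:7]=[C:2]1C`. Two bonds form: C3-C7 and N5-C2. C3-N6 drops to a single bond, and C2-C7 drops from a triple to a double bond. The product `CCC(=O)N1C(C)=CCN1C` holds a five-membered ring. The step drawn here, read from left to right, is a 1,3-dipolar cycloaddition of an azomethine imine to an alkyne.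

Now the forecast. The forecaster reasoned that the acyl group on N5 would damp the reactivity of the dipole. It thought the methyl group on the alkyne would be a weak donor. It judged N5 a poor nucleophilic end. The forecaster guessed a barrier from these points. It expected the trade of two pi bonds for two sigma bonds to outweigh the lost charge separation in the dipole and the lost conjugation at the amide nitrogen, though it was mistaken to count the lost charge separation as a cost, since that loss favours the product.

I need a scale for the height of the climb. Unless something else is named, an energy here is an electronic energy at ωB97M-V/def2-TZVP on geometries from B3LYP-D3(BJ)/def2-SVP in the gas phase and a barrier is counted from the separated molecules. I commit to a barrier of 13.7 kcal/mol in electronic energy above the separated molecules at ωB97M-V/def2-TZVP//B3LYP-D3(BJ)/def2-SVP in the gas phase. The blind forecast of 19.0 kcal/mol for the barrier in electronic energy above the separated molecules at ωB97M-V/def2-TZVP//B3LYP-D3(BJ)/def2-SVP in the gas phase proved 5.3 kcal/mol too high.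

I move through the kinds of energy one at a time. Zero-point energy comes in, and I write down a barrier of 14.9 kcal/mol in electronic energy with zero-point energy above the separated molecules at ωB97M-V/def2-TZVP//B3LYP-D3(BJ)/def2-SVP in the gas phase. The enthalpy of activation is the enthalpy difference between the saddle point and the starting molecules: electronic energy plus zero-point energy, thermal energy and the pressure-volume term. Here I have a barrier of 14.3 kcal/mol in enthalpy above the separated molecules at ωB97M-V/def2-TZVP//B3LYP-D3(BJ)/def2-SVP in the gas phase. The climb in free energy comes out as a barrier of 26.8 kcal/mol in free energy (harmonic, 1 atm) above the separated molecules at ωB97M-V/def2-TZVP//B3LYP-D3(BJ)/def2-SVP in the gas phase. The Grimme treatment of the low modes gives a barrier of 26.8 kcal/mol in free energy (low modes after Grimme, 1 atm) above the separated molecules at ωB97M-V/def2-TZVP//B3LYP-D3(BJ)/def2-SVP in the gas phase. Changing the standard state brings me to a barrier of 24.9 kcal/mol in free energy (harmonic, 1 M) above the separated molecules at ωB97M-V/def2-TZVP//B3LYP-D3(BJ)/def2-SVP in the gas phase. With both changes in place I note a barrier of 24.9 kcal/mol in free energy (low modes after Grimme, 1 M) above the separated molecules at ωB97M-V/def2-TZVP//B3LYP-D3(BJ)/def2-SVP in the gas phase.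

Now I keep the geometries and change the method. The barrier in electronic energy above the separated molecules in the gas phase, always with the saddle point and the minima on both sides as optimised at B3LYP-D3(BJ)/def2-SVP, comes to 8.6 kcal/mol at B3LYP-D3(BJ)/def2-SVP, 11.8 kcal/mol at B3LYP-D3(BJ)/def2-TZVP, 14.3 kcal/mol at M06-2X/def2-TZVP, 13.1 kcal/mol at ωB97X-D/6-311+G(d,p) and 13.7 kcal/mol at ωB97M-V/def2-TZVP. I note each shift on its own. First, with B3LYP-D3(BJ)/def2-SVP as the reference, B3LYP-D3(BJ)/def2-TZVP//B3LYP-D3(BJ)/def2-SVP gives a barrier, counted from the separated molecules, that is 3.2 kcal/mol higher, in electronic energy in the gas phase. Then, with B3LYP-D3(BJ)/def2-SVP as the reference, ωB97X-D/6-311+G(d,p)//B3LYP-D3(BJ)/def2-SVP gives a barrier, counted from the separated molecules, that is 4.5 kcal/mol higher, in electronic energy in the gas phase. And with B3LYP-D3(BJ)/def2-SVP as the reference, M06-2X/def2-TZVP//B3LYP-D3(BJ)/def2-SVP gives a barrier, counted from the separated molecules, that is 5.7 kcal/mol higher, in electronic energy in the gas phase.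

The continuum media come last, one per sentence. The barrier, counted from the separated molecules, rises by 1.3 kcal/mol on the way from the gas phase into a conductor-like polarizable continuum model of toluene, at B3LYP-D3(BJ)/def2-SVP, in electronic energy. The barrier, counted from the separated molecules, moves by 0.9 kcal/mol on the way from the gas phase into the SMD (solvation model based on density) continuum model of toluene, at B3LYP-D3(BJ)/def2-SVP, in electronic energy: the two values count as about the same. The barrier, counted from the separated molecules, rises by 2.1 kcal/mol on the way from the gas phase into a conductor-like polarizable continuum model of acetonitrile, at B3LYP-D3(BJ)/def2-SVP, in electronic energy. The barrier, counted from the separated molecules, rises by 1.7 kcal/mol on the way from the gas phase into the SMD (solvation model based on density) continuum model of acetonitrile, at B3LYP-D3(BJ)/def2-SVP, in electronic energy.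

Now I follow the path to its end. I reach a -56.5 kcal/mol reaction energy in electronic energy between the minima at the two ends of the path at ωB97M-V/def2-TZVP//B3LYP-D3(BJ)/def2-SVP in the gas phase. The smaller basis gives a -55.7 kcal/mol reaction energy in electronic energy between the minima at the two ends of the path at B3LYP-D3(BJ)/def2-SVP in the gas phase. I also have a -63.0 kcal/mol reaction energy in electronic energy between the separate, relaxed molecules of the two sides at ωB97M-V/def2-TZVP//B3LYP-D3(BJ)/def2-SVP in the gas phase. The blind forecast of -50.0 kcal/mol for the reaction energy in electronic energy between the separate, relaxed molecules of the two sides at ωB97M-V/def2-TZVP//B3LYP-D3(BJ)/def2-SVP in the gas phase proved 13.0 kcal/mol too high.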